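Reading the groups off `Fc1c(F)c(F)c([C:1]2=[CH:6][C@@H:9]3O[C@H:3]2[CH:8]=[CH:4]3)c(F)c1F>>Fc1c(F)c(F)c([C:1]#[CH:6])c(F)c1F.o1[cH:9][cH:4][cH:8][cH:3]1`: among the reacting atoms, C1 carries the pentafluorophenyl ring and C6 carries a hydrogen, so the alkene C1-C6 has one aryl-bearing end and one end with hydrogen. Next to these stand the bridgeheads C3 and C9, each with one hydrogen and each bonded to the bridging oxygen. C3 is joined to C1 and C9 to C6. The second alkene, C8-C4, carries one hydrogen on each carbon, with C8 joined to C3 and C4 joined to C9. The fluorines all sit on the aryl ring, and none stands on a reacting atom.

The step drawn here, read from left to right, is a retro-Diels-Alder loss of an alkyne from a 7-oxanorbornadiene to a furan.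

The skeleton holds two five-membered rings that share the oxygen, plus one six-membered all-carbon ring. Three bridges link the two bridgeheads: the oxygen, C1-C6 and C8-C4.

Two bonds break, C9-C6 and C3-C1, and both are single bonds from a bridgehead to the aryl-bearing bridge. No new bond forms between atoms that were apart. That bridge leaves as a terminal alkyne: C1-C6 rises to a triple bond, with the aryl ring on C1 and the hydrogen on C6. On the other side, in the Kekulé drawing, C9-C4 and C8-C3 each rise to a double bond, and C4-C8 drops to a single bond. What is new there is a five-membered furan ring, and its oxygen is the old bridge. C3 and C9 now each bear that oxygen, one hydrogen and one ring carbon.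

Barriers from the reactant at its lowest located minimum, in electronic energy, in the gas phase, on geometries optimised at B3LYP-D3(BJ)/def2-SVP.

At B3LYP/def2-SVP this step's barrier is 35.1 kcal/mol, at B3LYP-D3(BJ)/def2-SVP 35.4 kcal/mol: a move by +0.3 kcal/mol.

Of its class 193 steps are computed alike: for them that move has a median of 0.0 kcal/mol, and eight of ten lie between -0.5 kcal/mol and +0.7 kcal/mol: this step lies inside that span.

Between B3LYP/def2-SVP and B3LYP-D3(BJ)/def2-SVP the class's median move is small, 0.0 kcal/mol: on a next step of this class computed alike it is the allowance that counts: 0.7 kcal/mol around the barrier at B3LYP/def2-SVP with the median added, as in eight of ten or more of these steps.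

For this step the sum is 35.1 kcal/mol and the barrier at B3LYP-D3(BJ)/def2-SVP 35.4 kcal/mol: 0.3 kcal/mol apart, within the allowance; without the median added the miss is 0.3 kcal/mol; this step is itself among the 193 steps counted.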